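I start with the drawing. In `COc1cccc([C:3]#[N+:7][O-:1])c1`, C3, N7 and O1 stand in a row. N7 carries a formal positive charge and O1 a formal negative one. C3 sits on a benzene ring, and a methoxy group stands meta to that attachment. In `C[C:9]#[C:6]Br`, C6 and C9 are the two alkyne carbons. C6 bears bromine. C9 bears a methyl group.

Now I write the whole step down: `COc1cccc([C:3]#[N+:7][O-:1])c1.C[C:9]#[C:6]Br>>COc1cccc(-[c:3]2[n:7][o:1][c:9](C)[c:6]2Br)c1`.

The step drawn here, read from left to right, is a 1,3-dipolar cycloaddition of a nitrile oxide to an alkyne.

I count the new bonds. C3-C6 forms. O1-C9 forms. Bromine stays on C6, methyl stays on C9, and the benzene ring stays on C3. As drawn on the left, C3-N7 and C6-C9 are both triple bonds.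

I move on to the saddle point. The calculation has the reacting atoms there in a ring of five atoms. That saddle point and the minima on both sides were optimised at B3LYP-D3(BJ)/def2-SVP. Every other level is a single point on those structures.

So two questions are open. What does each other level do to the barrier? How high is the barrier at each level?

Before any energy, I fix the setting, unless another is named: electronic energy, B3LYP-D3(BJ)/def2-SVP, the gas phase, with a barrier measured from the separated molecules.

I take the shifts in turn, beginning with one functional name and two basis sets.

From B3LYP-D3(BJ)/def2-SVP to M06-2X/6-31G(d)//B3LYP-D3(BJ)/def2-SVP the barrier, counted from the separated molecules, rises by 4.0 kcal/mol; both barriers are in electronic energy in the gas phase.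

I keep that name and change the basis set.

From B3LYP-D3(BJ)/def2-SVP to M06-2X/def2-TZVP//B3LYP-D3(BJ)/def2-SVP the barrier, counted from the separated molecules, rises by 7.9 kcal/mol; both barriers are in electronic energy in the gas phase.

I keep that basis set now and change the name.

From B3LYP-D3(BJ)/def2-SVP to ωB97M-V/def2-TZVP//B3LYP-D3(BJ)/def2-SVP the barrier, counted from the separated molecules, rises by 4.0 kcal/mol; both barriers are in electronic energy in the gas phase.

One level remains, on the same basis set.

From B3LYP-D3(BJ)/def2-SVP to ωB97X-D/def2-TZVP//B3LYP-D3(BJ)/def2-SVP the barrier, counted from the separated molecules, rises by 7.2 kcal/mol; both barriers are in electronic energy in the gas phase.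

That settles the shifts. I turn to the barriers themselves, in the same order. In the calculation, with the saddle point and the minima on both sides kept as optimised at B3LYP-D3(BJ)/def2-SVP, the barrier in electronic energy above the separated molecules in the gas phase comes to 11.5 kcal/mol at B3LYP-D3(BJ)/def2-SVP, 15.5 kcal/mol at M06-2X/6-31G(d), 19.4 kcal/mol at M06-2X/def2-TZVP, 15.5 kcal/mol at ωB97M-V/def2-TZVP and 18.7 kcal/mol at ωB97X-D/def2-TZVP.

Now the reaction energies, from the geometry's own level onward. What lies between the two ends of the step?

The calculation has the step at a -83.0 kcal/mol reaction energy between the separate, relaxed molecules of the two sides, in electronic energy at B3LYP-D3(BJ)/def2-SVP in the gas phase.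

Next comes a -90.0 kcal/mol reaction energy between the separate, relaxed molecules of the two sides, in electronic energy at M06-2X/6-31G(d)//B3LYP-D3(BJ)/def2-SVP in the gas phase.

I write down a -81.1 kcal/mol reaction energy between the separate, relaxed molecules of the two sides, in electronic energy at M06-2X/def2-TZVP//B3LYP-D3(BJ)/def2-SVP in the gas phase.

Then comes a -87.3 kcal/mol reaction energy between the separate, relaxed molecules of the two sides, in electronic energy at ωB97M-V/def2-TZVP//B3LYP-D3(BJ)/def2-SVP in the gas phase.

I close the list with a -82.9 kcal/mol reaction energy between the separate, relaxed molecules of the two sides, in electronic energy at ωB97X-D/def2-TZVP//B3LYP-D3(BJ)/def2-SVP in the gas phase.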